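In `CC[CH:2]=[N+:6]=[N-:9]` the reacting carbon C2 bears an ethyl group and one hydrogen and is joined to N6, which carries the formal positive charge; the terminal N9 carries the negative one. In `C[C:4]1=[CH:1]C1` the double bond C4-C1 lies inside a three-membered ring, with a methyl group on C4 and a hydrogen on C1. The labelled reaction is `CC[CH:2]=[N+:6]=[N-:9].C[C:4]1=[CH:1]C1>>CC[C@@H:2]1[N:6]=[N:9][C@H:1]2C[C@@:4]12C`. Two bonds form, C2-C4 and N9-C1. The bond C4-C1 drops to a single bond, as does C2-N6. The product `CC[C@@H:2]1[N:6]=[N:9][C@H:1]2C[C@@:4]12C` keeps the three-membered ring and has a new ring attached to it along C4-C1. At the saddle point the reacting atoms form a ring of five atoms. The saddle point and the minima on both sides were optimised at B3LYP-D3(BJ)/def2-SVP in the gas phase, and every other level treated below is a single point on those geometries.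

How high is the barrier of this step, and how does the number differ from one level to another? On conventions, unless something else is named, an energy here is an electronic energy at B3LYP-D3(BJ)/def2-SVP in the gas phase, and a barrier is counted from the separated molecules. The optimisation level itself yields a barrier of 6.9 kcal/mol in electronic energy above the separated molecules at B3LYP-D3(BJ)/def2-SVP in the gas phase. With the other basis set the calculation finds a barrier of 6.2 kcal/mol in electronic energy above the separated molecules at B3LYP-D3(BJ)/6-31G(d)//B3LYP-D3(BJ)/def2-SVP in the gas phase. Next stands a barrier of 13.6 kcal/mol in electronic energy above the separated molecules at B3LYP/6-31G(d)//B3LYP-D3(BJ)/def2-SVP in the gas phase. The remaining three levels follow in turn. One single point returns a barrier of 6.5 kcal/mol in electronic energy above the separated molecules at PBE0-D3(BJ)/def2-SVP//B3LYP-D3(BJ)/def2-SVP in the gas phase. Another has a barrier of 11.2 kcal/mol in electronic energy above the separated molecules at M06-2X/def2-TZVP//B3LYP-D3(BJ)/def2-SVP in the gas phase. The sixth value is a barrier of 10.2 kcal/mol in electronic energy above the separated molecules at ωB97X-D/6-311+G(d,p)//B3LYP-D3(BJ)/def2-SVP in the gas phase.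

What does the step release at the same levels? The geometry's own level has a -58.2 kcal/mol reaction energy in electronic energy between the separate, relaxed molecules of the two sides at B3LYP-D3(BJ)/def2-SVP in the gas phase. The two related single points come to a -61.4 kcal/mol reaction energy in electronic energy between the separate, relaxed molecules of the two sides at B3LYP-D3(BJ)/6-31G(d)//B3LYP-D3(BJ)/def2-SVP in the gas phase and a -53.9 kcal/mol reaction energy in electronic energy between the separate, relaxed molecules of the two sides at B3LYP/6-31G(d)//B3LYP-D3(BJ)/def2-SVP in the gas phase. Then comes a -66.6 kcal/mol reaction energy in electronic energy between the separate, relaxed molecules of the two sides at PBE0-D3(BJ)/def2-SVP//B3LYP-D3(BJ)/def2-SVP in the gas phase. The list closes with a -59.7 kcal/mol reaction energy in electronic energy between the separate, relaxed molecules of the two sides at M06-2X/def2-TZVP//B3LYP-D3(BJ)/def2-SVP in the gas phase and a -64.2 kcal/mol reaction energy in electronic energy between the separate, relaxed molecules of the two sides at ωB97X-D/6-311+G(d,p)//B3LYP-D3(BJ)/def2-SVP in the gas phase.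

The shifts of the barrier against the geometry's own level come in the same order. In electronic energy in the gas phase, the change from B3LYP-D3(BJ)/def2-SVP to B3LYP-D3(BJ)/6-31G(d)//B3LYP-D3(BJ)/def2-SVP moves the barrier, counted from the separated molecules, by 0.7 kcal/mol, which counts as about the same. In electronic energy in the gas phase, the change from B3LYP-D3(BJ)/def2-SVP to B3LYP/6-31G(d)//B3LYP-D3(BJ)/def2-SVP raises the barrier, counted from the separated molecules, by 6.8 kcal/mol. In electronic energy in the gas phase, the change from B3LYP-D3(BJ)/def2-SVP to PBE0-D3(BJ)/def2-SVP//B3LYP-D3(BJ)/def2-SVP moves the barrier, counted from the separated molecules, by 0.4 kcal/mol, which counts as about the same. In electronic energy in the gas phase, the change from B3LYP-D3(BJ)/def2-SVP to M06-2X/def2-TZVP//B3LYP-D3(BJ)/def2-SVP raises the barrier, counted from the separated molecules, by 4.4 kcal/mol. In electronic energy in the gas phase, the change from B3LYP-D3(BJ)/def2-SVP to ωB97X-D/6-311+G(d,p)//B3LYP-D3(BJ)/def2-SVP raises the barrier, counted from the separated molecules, by 3.4 kcal/mol.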